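`FC(F)(F)c1ccc([N:3]=[N+:8]=[N-:4])cc1.CO[C:2]#[C:5]C`

Five atoms make up the ring in which everything happens: N3, N8 and N4 from the azide, C2 and C5 from the alkyne. The azide is `FC(F)(F)c1ccc([N:3]=[N+:8]=[N-:4])cc1`, an aryl azide with a trifluoromethyl group at the other end of the benzene ring. N3 is the nitrogen attached to the aryl group, N8 is the central nitrogen, and N4 is the terminal one. The alkyne is `CO[C:2]#[C:5]C`. Its C2 carries the methoxy group and its C5 carries a methyl group.

The product is the triazole `CO[c:2]1[n:3](-c2ccc(C(F)(F)F)cc2)[n:8][n:4][c:5]1C`. Reading the drawings side by side, two bonds form. N3-C2 forms between the aryl-bearing nitrogen and the methoxy-bearing carbon. N4-C5 forms between the terminal nitrogen and the methyl-bearing carbon. The triple bond of the alkyne ends up as a ring bond of the triazole, and the three nitrogens stay joined in their chain.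

That leaves several things open for someone who wants to use this reaction. How high is the barrier? Where on the path does the transition state lie? How far have the two new bonds come there, and does either of them have an advantage over the other? Does the ring close in a single pass, or is there a stop on the way?

Two conventions come ahead of the numbers. For the energies, energies are given in electronic energy at B3LYP-D3(BJ)/def2-SVP in the gas phase, unless something else is named, and a barrier is counted from the complex of the two partners. For the bonding, by bond order is meant the Wiberg bond order in the IAO basis, by charge the IAO charge.

Start near the reactant end and look at the two gaps between nitrogen and carbon across the ring. In the calculation, 4% into the stretch of the path in which the bonds change, the electronic energy at B3LYP-D3(BJ)/def2-SVP in the gas phase stands at 16.0 kcal/mol above the complex of the two partners; N3-C2 is 2.40 Å long (bond order 0.08), N4-C5 is 2.54 Å long (0.07).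

The next place to look is the top of the energy profile, again with an eye on the same two gaps and their bond orders. There, 28% into that stretch the energy stands at 20.7 kcal/mol; N3-C2 is 2.21 Å long (bond order 0.24), N4-C5 is 2.21 Å long (0.27). This is the saddle point itself: the transition state lies at 28% of the stretch of the path in which the bonds change. On the question of its character, judged by how far the bond changes have come, the transition state is early.

Now to the two new bonds set against each other at that point. The computed bond orders say that N4-C5 and N3-C2 are about equally far along at the transition state. Beyond the top, each bond has its own mark on the way to the triazole: N3-C2 reaches half of its change at 57% of the stretch of the path in which the bonds change, and N4-C5 reaches half of its change at 52% of that stretch.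

As for a stop on the way, the path runs in one stage.

What remains is the height of the climb, the figure that a chemist planning this cycloaddition wants to know. The path traced above has a barrier in electronic energy above the complex of the two partners at B3LYP-D3(BJ)/def2-SVP in the gas phase that comes to 20.7 kcal/mol. Energies recomputed on the same geometries yield a barrier in electronic energy above the complex of the two partners at ωB97M-V/def2-TZVP//B3LYP-D3(BJ)/def2-SVP in the gas phase that comes to 24.7 kcal/mol.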